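`c1cc([C:5]([CH:8]=[C:2]=[O:9])=[O:1])co1.C[C:7]#[CH:3]`

The carbonyl carbon C5 of `c1cc([C:5]([CH:8]=[C:2]=[O:9])=[O:1])co1` bears the oxygen O1, a furan ring and the methine carbon C8, and C8 is doubly bonded to C2, the central carbon of the ketene unit, which ends in O9. The four atoms O1, C5, C8 and C2 form an unbroken chain whose ends are O1 and C2. In `C[C:7]#[CH:3]` the triple bond joins C7, which carries the methyl group, to C3, which carries a hydrogen, so the two alkyne carbons differ in their substituents. The reaction as drawn is `c1cc([C:5]([CH:8]=[C:2]=[O:9])=[O:1])co1.C[C:7]#[CH:3]>>C[c:7]1[o:1][c:5](-c2ccoc2)[cH:8][c:2](=[O:9])[cH:3]1`. As drawn, from left to right, this step is a [4+2] cycloaddition of an alpha-oxoketene with an alkyne to a 4H-pyran-4-one. Two bonds form, one at each end of the chain. O1-C7 is a new bond between the carbonyl oxygen and the methyl-bearing alkyne carbon, and C2-C3 is a new bond between the ketene carbon and the hydrogen-bearing alkyne carbon. Along the chain, O1-C5 drops to a single bond, C5-C8 rises to a double bond and C8-C2 drops to a single bond. In the alkyne part, C7-C3 drops to a double bond. The furan ring and the methyl group stay attached as drawn, and neither carries a bond change of its own. The new ring of `C[c:7]1[cH:3][c:2](=[O:9])[cH:8][c:5](-c2ccoc2)[o:1]1` has six members, one oxygen and five carbons: four of these atoms come from the oxoketene and two from the alkyne. In this ring O1 links C5, now bearing the furan ring, to C7, now bearing the methyl group, and C2 holds O9 as the ring's carbonyl group. Both barriers are electronic energies in the gas phase, counted from the separated molecules, on geometries from B3LYP-D3(BJ)/def2-SVP. -5.4 kcal/mol: by so much this step's barrier moves from B3LYP/def2-SVP, 17.5 kcal/mol, to B3LYP-D3(BJ)/def2-SVP, 12.1 kcal/mol. Among the 127 steps of its class computed alike the median move is -6.0 kcal/mol; between -6.9 kcal/mol and -5.2 kcal/mol lie eight of ten: this step lies inside that span. A next step of this class computed alike: its barrier at B3LYP/def2-SVP plus the class's median, give or take 0.9 kcal/mol, is what to expect at B3LYP-D3(BJ)/def2-SVP: it held in eight of ten or more of these steps. This step's own sum, 11.5 kcal/mol, misses its barrier at B3LYP-D3(BJ)/def2-SVP by 0.6 kcal/mol: within the allowance; without the median added the miss is 5.4 kcal/mol; this step is itself among the 127 steps counted. This step's barrier is better taken from ωB97M-V/def2-TZVP, which on the same geometries gives 20.0 kcal/mol.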